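`C[C:4]#[N+:6][O-:3].C/[CH:1]=[N:2]/C`

Methyl groups sit on C4, C1 and N2 in the reaction as drawn, `C[C:4]#[N+:6][O-:3].C/[CH:1]=[N:2]/C>>C[C:4]1=[N:6][O:3][C@@H:1](C)[N:2]1C`, and C1 also carries a hydrogen. As drawn, from left to right, this step is a 1,3-dipolar cycloaddition of a nitrile oxide to an imine.

Where do the formal charges stand on the reactant side? In the nitrile oxide, C4 is triple-bonded to N6, which bears a formal positive charge, and N6 is bonded to O3, which bears a formal negative charge. The imine has no formal charges, and C1 is double-bonded to N2.

What stands on the product side? One molecule with no formal charges, built on a five-membered ring of C4, N6, O3, C1 and N2. C1 has four different neighbours and is drawn with one configuration.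

Which bonds are new, and which are gone? C4-N2 forms and O3-C1 forms. No bond is lost outright: C4-N6 drops to a double bond, and N2-C1 drops to a single bond.

All energies are electronic energies in the gas phase; reaction energies are differences between the separate, relaxed molecules of the two sides; the two levels differ in how the energy is computed, not in the structures: the geometries are those of B3LYP-D3(BJ)/def2-SVP. The reaction energy of this step is -40.7 kcal/mol at B3LYP-D3(BJ)/def2-SVP, -46.1 kcal/mol at ωB97M-V/def2-TZVP: the reaction energy shifts by -5.4 kcal/mol. Over 74 counted steps of this class, the median shift is -4.7 kcal/mol, with eight of ten between -6.1 kcal/mol and -3.9 kcal/mol; this step, one of those counted, lies inside that span. With a further step of this class in hand, take 4.7 kcal/mol off the value at B3LYP-D3(BJ)/def2-SVP, and the result estimates that step's reaction energy at ωB97M-V/def2-TZVP, allowing 1.4 kcal/mol, as far as that span reaches from the median; it is the shift's spread that the margin measures: how near either level comes to the true value is another matter. Applied to this step, the rule turns -40.7 kcal/mol into -45.4 kcal/mol (less 4.7 kcal/mol), against -46.1 kcal/mol at ωB97M-V/def2-TZVP; the two values lie 0.7 kcal/mol apart, inside the margin.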